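The forecaster could see the two structures and the bonds that change, and it could see no number. I set the reaction down as drawn: `C[C@H:1](O)[C:2](N)=[O:7]>>C[C@:1]1(O)[O:7][C@H:2]1N`. I read the left side. C1 carries a methyl group, a hydroxyl group and H1. C2 carries an amino group and a double bond to O7. Now the right side. C1, C2 and O7 make a three-membered ring, and the former H1 stands on C2. C1 keeps its methyl and hydroxyl groups, and C2 keeps its amino group. So C1-H1 breaks, C2-H1 forms and C1-O7 forms. C2-O7 drops to a single bond. I commit to that reading.

The forecaster pictured one hydride shift from C1 to C2, coupled to ring closure. It reasoned that this step must climb steeply. It argued that the amide nitrogen would lose its link to the carbonyl. It expected the new three-membered ring to add to the bill. It thought the amino group on C2 would make that carbon a poor hydride acceptor. It judged that the methyl and hydroxyl groups on C1 would help little. The forecaster concluded that all these costs would land on the barrier, and it guessed one figure for that. The forecaster reasoned that a product this costly should pull the transition state toward itself. It expected a late transition state. It expected the hydrogen to stand past the midpoint of its trip, with C1-H1 stretched to match. It expected C1-O7 to be clearly bonding already at that point.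

Now I turn to the calculation. Before any energy I fix the ground rules: the level is ωB97M-V/def2-TZVP//B3LYP-D3(BJ)/def2-SVP in the gas phase and the energies are given in electronic energy, unless something else is named; a barrier is counted from the minimum at the reactant end of the path. I take the two ends of the path, where the calculation has a reaction energy in electronic energy between the minima at the two ends of the path at ωB97M-V/def2-TZVP//B3LYP-D3(BJ)/def2-SVP in the gas phase that comes to 30.6 kcal/mol. Now the climb itself, which comes out as a barrier in electronic energy above the minimum at the reactant end of the path at ωB97M-V/def2-TZVP//B3LYP-D3(BJ)/def2-SVP in the gas phase that comes to 81.2 kcal/mol. The blind forecast of 68.0 kcal/mol for the barrier in electronic energy above the minimum at the reactant end of the path at ωB97M-V/def2-TZVP//B3LYP-D3(BJ)/def2-SVP in the gas phase was 13.2 kcal/mol too low.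

I follow H1 away from its old carbon. The computed path takes the breaking bond from C1-H1 at 1.11 Å at the reactant end of the path to C1-H1 at 1.94 Å at the transition state. The forecast of 1.33 Å for C1-H1 was 0.61 Å too short. At its new carbon the hydrogen shows C2-H1 at 1.18 Å, and the finished bond has C2-H1 at 1.10 Å at the product end of the path. Then I check the ring bond: the optimised geometries give C1-O7 at 1.42 Å and C1-O7 at 2.32 Å at the transition state. The forecast of 1.80 Å for C1-O7 was 0.52 Å too short.

How far has each bond come? I need the terms for that: bond orders are Wiberg bond orders in the IAO basis and charges are IAO charges, at B3LYP-D3(BJ)/def2-SVP. On the hydrogen's side, C1-H1 stands at 91% of its change in bond order at the transition state, and C2-H1 stands at 80% of its change in bond order. On the oxygen's side, C1-O7 stands at 19% of its change in bond order. Its old bond to carbon shows C2-O7 with a bond order of 1.26. For the step as a whole, the three forming and breaking bonds have made 63% of their change in bond order on average. I ask about the sequence next: along the path C1-H1 and C2-H1 change together, and along the path C1-O7 lags behind C1-H1. The path has a single stage. One question remains, the position along the path: the blind forecast that the transition state would be late holds: the transition state is late.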